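`O=C1CC[N+:9](=[CH2:8])[N-:5]1.CC(C)(C)[C:1]#[CH:3]>>CC(C)(C)[C:1]1=[CH:3][N:5]2C(=O)CC[N:9]2[CH2:8]1`

`O=C1CC[N+:9](=[CH2:8])[N-:5]1.COB(OC)[C:1]#[CH:3]>>COB(OC)[C:1]1=[CH:3][N:5]2C(=O)CC[N:9]2[CH2:8]1`

Taken from left to right as drawn, each of the two reactions is a 1,3-dipolar cycloaddition of an azomethine imine to an alkyne.

The tert-butyl member and the dimethoxyboryl member share one molecule on the left-hand side: a five-membered ring that holds N5, N9, two ring methylene groups and a carbonyl carbon bonded to N5. N5 carries a negative formal charge, N9 a positive one, and N9 is double-bonded to the exocyclic methylene carbon C8. The other molecule on the left-hand side of each reaction is a terminal alkyne, with C3 as its end carbon, bearing hydrogen, and C1 as its inner carbon. The right-hand side of each reaction is one molecule without formal charges, with two five-membered rings that share N5 and N9. The new ring consists of C1, C3, N5, N9 and C8. Its two new bonds are C8-C1 and N5-C3. No pair of atoms is left unbonded: C8-N9 drops to a single bond, and C1-C3, a triple bond on the left-hand side, is a double bond on the right-hand side. The changed group is tert-butyl in the tert-butyl member and dimethoxyboryl in the dimethoxyboryl member. It is bonded directly to C1, an atom whose bonds change, on the alkyne on the left-hand side and on the carbon-carbon double bond of the new ring on the right-hand side.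

Right-hand side less left-hand side, taken between the separate, relaxed molecules of the two sides: that is either member's reaction energy; structures are not part of the comparison: reactants and products are the gas-phase ones in both media; two reaction energies within 1.0 kcal/mol of each other are too close to call; otherwise the more negative one is named as the lower; the four reaction energies are electronic energies, computed at B3LYP-D3(BJ)/def2-SVP. For the reaction energy in the gas phase the calculation returns -60.3 kcal/mol for the tert-butyl member and -58.9 kcal/mol for the dimethoxyboryl member: a difference of 1.4 kcal/mol, and the tert-butyl member lies lower. The tert-butyl member has a reaction energy of -56.0 kcal/mol in a conductor-like polarizable continuum model of toluene, the dimethoxyboryl member one of -54.1 kcal/mol; the two differ by 1.9 kcal/mol, with the tert-butyl member the lower. The dimethoxyboryl member's reaction energy less the tert-butyl member's equals the energy of an exchange on paper, in which the dimethoxyboryl member's reaction runs forwards and the tert-butyl member's backwards. Between the gas phase and the conductor-like model of toluene the shifts in reaction energy are +4.3 kcal/mol for the tert-butyl member, +4.8 kcal/mol for the dimethoxyboryl member: the difference goes from +1.4 kcal/mol to +1.9 kcal/mol, a change of 0.5 kcal/mol. The count for this class covers 263 pairs built from 257 reactions: by size, reaction energies shift by 3.1 kcal/mol in the median and differences change by 0.3 kcal/mol; eight in ten differences change by no more than 0.7 kcal/mol; of 197 pairs with a lower member in the gas phase, that member is still the lower in the conductor-like model of toluene in 191, the other one in none, and the call is too close in 6; this pair is one of the pairs counted for the class. On a further pair from this class, the difference in the conductor-like model of toluene can be put equal to the one in the gas phase, a rule that is off by 0.7 kcal/mol or less eight times out of ten; of the 197 ranked pairs the ranking survives in 191; a difference changes by 0.3 kcal/mol in the median, a reaction energy on its own shifts by 3.1 kcal/mol: at least twice as much; agreement between the two settings is counted; the accuracy of the continuum model is a separate matter. For this pair the rule is off by 0.5 kcal/mol, a miss within the 0.7 kcal/mol that covers eight pairs in ten; the tert-butyl member stays the lower member, in the gas phase and in the conductor-like model of toluene.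

How often such an estimate holds was counted on some computed cases of the class; for further cases it may hold less often.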